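I start with what is drawn. The azide is `CC[N:7]=[N+:9]=[N-:5]`. An ethyl group sits on N7, N9 stands in the middle, and N5 at the end carries no group. The alkyne is `c1coc(C[C:4]#[CH:6])n1`. C6 carries one hydrogen. C4 carries a methylene group, and that methylene links it to the oxazole ring.

That gives me a fork, with two ways to join these ends. One is `CC[N:7]=[N+:9]=[N-:5].c1coc(C[C:4]#[CH:6])n1>>CC[n:7]1[n:9][n:5][c:4](Cc2ncco2)[cH:6]1`, where N7-C6 and N5-C4 form and the product is `CC[n:7]1[cH:6][c:4](Cc2ncco2)[n:5][n:9]1`. Its name is the substituted carbon at terminal nitrogen path: C4 bonds to N5. The other is `CC[N:7]=[N+:9]=[N-:5].c1coc(C[C:4]#[CH:6])n1>>CC[n:7]1[n:9][n:5][cH:6][c:4]1Cc1ncco1`, where N7-C4 and N5-C6 form and the product is `CC[n:7]1[n:9][n:5][cH:6][c:4]1Cc1ncco1`. Its name is the substituted carbon at substituted nitrogen path: C4 bonds to N7. There the ethyl and methylene groups stand on neighbouring ring atoms. Two bonds form on each path. On both, the reacting atoms form a ring of five atoms at the transition state.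

Now I take the forecast made from the structures alone. The forecaster mistook N5 for the nucleophilic end of the azide and N7 for the electrophilic end, though in an azide the substituted nitrogen is the nucleophilic end and the terminal nitrogen the electrophilic one. It reasoned that C4 should be the more electrophilic carbon of the alkyne. From those premises the forecaster judged that N5 on C4 and N7 on C6 would be the slightly favourable match. It also thought that the oxazolylmethyl group on C4 beside the ethyl group on N7 would raise the barrier on the other path. The forecaster expected that the substituted carbon at terminal nitrogen path would have the lower barrier. It guessed a figure for the gap as well.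

Now I need energies. Here the level is ωB97M-V/def2-TZVP//B3LYP-D3(BJ)/def2-SVP in the gas phase, energies are told in electronic energy and a barrier is measured from the separated molecules, save where something else is named. The blind forecast that the substituted carbon at terminal nitrogen path would have the lower barrier does not hold: the barrier in electronic energy above the separated molecules at ωB97M-V/def2-TZVP//B3LYP-D3(BJ)/def2-SVP in the gas phase on the substituted carbon at terminal nitrogen path, 18.9 kcal/mol, is higher than that on the substituted carbon at substituted nitrogen path, 17.0 kcal/mol. On the size of the gap, the blind forecast of 1.3 kcal/mol for the gap by which the substituted carbon at terminal nitrogen path would lie below the other, both barriers taken in electronic energy above the separated molecules at ωB97M-V/def2-TZVP//B3LYP-D3(BJ)/def2-SVP in the gas phase, came out 3.2 kcal/mol too large.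

I write the gap down on its own: the barrier in electronic energy above the separated molecules at ωB97M-V/def2-TZVP//B3LYP-D3(BJ)/def2-SVP in the gas phase of the substituted carbon at substituted nitrogen path lies 1.9 kcal/mol below that of the substituted carbon at terminal nitrogen path. The substituted carbon at substituted nitrogen path is favoured over the substituted carbon at terminal nitrogen path, of the paths computed.

Next I look inside the two saddle points. By bond order is meant the Wiberg bond order in the IAO basis, by charge the IAO charge, at B3LYP-D3(BJ)/def2-SVP. The transition state is early in both paths. I ask how N7-C6 and N5-C4 stand against each other. N7-C6 and N5-C4 are about equally far along at the transition state of the substituted carbon at terminal nitrogen path. The same question goes to the other pair, N7-C4 and N5-C6. At the transition state of the substituted carbon at substituted nitrogen path, N5-C6 and N7-C4 are about equally far along.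

Now the paths side by side. The two paths are about the same in the mean share of their change in bond order that the two forming bonds have made, the charge on N5 and the synchronicity, all at the transition state.

I turn to the charges on the atoms that bond. C6 is the carbon with the hydrogen on both paths, and C4 is the carbon with the methylene. I note -0.20 e on N7 at the transition state of the substituted carbon at terminal nitrogen path, -0.20 e on C6 and -0.04 e on C4. I set beside them -0.22 e on N7 at the transition state of the substituted carbon at substituted nitrogen path, -0.01 e on C4 and -0.22 e on C6.

Now the two product sides. The reaction energy in electronic energy between the separate, relaxed molecules of the two sides at ωB97M-V/def2-TZVP//B3LYP-D3(BJ)/def2-SVP in the gas phase on the substituted carbon at terminal nitrogen path, -78.1 kcal/mol, and that on the substituted carbon at substituted nitrogen path, -78.1 kcal/mol, are about the same.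

One more pair of barriers remains. The barrier in electronic energy above the separated molecules at B3LYP-D3(BJ)/def2-SVP in the gas phase on the substituted carbon at substituted nitrogen path, 10.2 kcal/mol, is lower than that on the substituted carbon at terminal nitrogen path, 13.4 kcal/mol.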